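I start with the step as drawn: `[CH:4]#[N+:3][NH-:5].c1csc([C:7]#[CH:1])c1>>c1csc(-[c:7]2[cH:4][n:3][nH:5][cH:1]2)c1`. On the alkyne, C7 carries the thiophene ring and C1 carries a hydrogen. In the other reactant, C4 carries a hydrogen and N5 carries a hydrogen and a formal negative charge. N3 stands between them with a formal positive charge. C4-N3 is drawn as a triple bond, and so is C7-C1. Two bonds must form: C4-C7 and N5-C1. The product has a five-membered ring of C7, C4, N3, N5 and C1, and the thiophene ring stays on C7.

As drawn, from left to right, this step is a 1,3-dipolar cycloaddition of a nitrile imine to an alkyne.

At the saddle point the reacting atoms form a ring of five atoms. That saddle point and the minima on both sides were optimised at B3LYP-D3(BJ)/def2-SVP. Every other level I use is a single point on those geometries. I have four questions. How high is the barrier at the geometry's own level? What do M06-2X/6-311+G(d,p) and ωB97X-D/6-311+G(d,p) give for this saddle point? What is the reaction energy at each level? How far does each single point stand from the geometry's own level?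

What follows is electronic energy at B3LYP-D3(BJ)/def2-SVP in the gas phase wherever nothing else is named, with each barrier counted from the separated molecules. I begin at the geometry's own level, where the calculation gives a barrier in electronic energy above the separated molecules at B3LYP-D3(BJ)/def2-SVP in the gas phase that comes to 6.5 kcal/mol. The first single point yields a barrier in electronic energy above the separated molecules at M06-2X/6-311+G(d,p)//B3LYP-D3(BJ)/def2-SVP in the gas phase that comes to 9.2 kcal/mol. The second one brings a barrier in electronic energy above the separated molecules at ωB97X-D/6-311+G(d,p)//B3LYP-D3(BJ)/def2-SVP in the gas phase that comes to 10.5 kcal/mol.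

Now I turn to the two ends of the step. On the optimised minima, I find a reaction energy in electronic energy between the separate, relaxed molecules of the two sides at B3LYP-D3(BJ)/def2-SVP in the gas phase that comes to -109.0 kcal/mol. The next single point has a reaction energy in electronic energy between the separate, relaxed molecules of the two sides at M06-2X/6-311+G(d,p)//B3LYP-D3(BJ)/def2-SVP in the gas phase that comes to -109.4 kcal/mol. The remaining one has a reaction energy in electronic energy between the separate, relaxed molecules of the two sides at ωB97X-D/6-311+G(d,p)//B3LYP-D3(BJ)/def2-SVP in the gas phase that comes to -111.3 kcal/mol.

Back to the saddle point, with the levels in the same order. Set against B3LYP-D3(BJ)/def2-SVP, M06-2X/6-311+G(d,p)//B3LYP-D3(BJ)/def2-SVP raises the barrier, counted from the separated molecules, by 2.7 kcal/mol, both in electronic energy in the gas phase. Set against B3LYP-D3(BJ)/def2-SVP, ωB97X-D/6-311+G(d,p)//B3LYP-D3(BJ)/def2-SVP raises the barrier, counted from the separated molecules, by 4.0 kcal/mol, both in electronic energy in the gas phase.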